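Two bonds carry this step, `CC(C)/[CH:9]=[CH:1]\[CH2:7][SiH3:4]>>CC(C)[C@H:9]([CH:1]=[CH2:7])[SiH3:4]`: Si4-C9 forms and Si4-C7 breaks. As drawn, from left to right, this step is a 1,3-silyl shift of an allylsilane.

Take the left-hand structure. The silyl group hangs on C7, a methylene carbon. C7 is joined to C1, and C1 carries the double bond to C9, which bears an isopropyl group and one hydrogen. On the right-hand side silicon sits on C9, so C9 holds four different groups: the silyl group, the isopropyl group, a hydrogen and a vinyl arm. C1-C9 drops to a single bond, and C7-C1 rises to a double bond. Every other connection in the molecule stays as drawn.

One silyl group has to travel from one end of a three-carbon unit to the other. That leaves some practical questions. How far from each carbon does silicon stand at the saddle point? Has the old bond gone further than the new one has come? What happens to the charge on silicon during the move? How much energy does the move cost, and where does it finish?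

Start with the distances. The reactant holds silicon to its carbon with Si4-C7 at 1.90 Å at the reactant end of the path, and the product holds it with Si4-C9 at 1.92 Å at the product end of the path. The optimised transition state has 2.35 Å for Si4-C9 and 2.36 Å for Si4-C7 at the transition state.

Bond orders come next. By bond order is meant the Wiberg bond order in the IAO basis, by charge the IAO charge, at B3LYP-D3(BJ)/def2-SVP. The same saddle point carries Si4-C9 with a bond order of 0.25 at the transition state and Si4-C7 with a bond order of 0.26. The two carbon-carbon links of the allyl unit stand with C7-C1 with a bond order of 1.27 and C1-C9 with a bond order of 1.28. For the silicon bonds, Si4-C9 has covered 25% of the way to its product bond order, and Si4-C7 has covered 74% of the way to its product bond order. Si4-C7 is further along than Si4-C9 at the transition state. As for the position of the saddle point, on average the two forming and breaking bonds stand at 50% of their change in bond order at the transition state, and the saddle point is central. As for the shape of the whole move, the path runs in one stage.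

Now the electrons around the travelling silicon. The reactant has Si4 with a charge of 0.63 e at the reactant end of the path, and the saddle point has Si4 with a charge of 0.74 e at the transition state. For the receiving carbon, the same comparison gives C9 with a charge of -0.15 e at the reactant end of the path beside C9 with a charge of -0.27 e at the transition state.

That leaves the cost. Energies are given in electronic energy with zero-point energy at ωB97M-V/def2-TZVP//B3LYP-D3(BJ)/def2-SVP in the gas phase, unless something else is named, and a barrier is counted from the minimum at the reactant end of the path. The calculation puts the climb at a 48.1 kcal/mol barrier in electronic energy with zero-point energy above the minimum at the reactant end of the path at ωB97M-V/def2-TZVP//B3LYP-D3(BJ)/def2-SVP in the gas phase. Where does the step finish? It closes with a 3.6 kcal/mol reaction energy in electronic energy with zero-point energy between the minima at the two ends of the path at ωB97M-V/def2-TZVP//B3LYP-D3(BJ)/def2-SVP in the gas phase.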